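Exam question: take the step `F[C:5]F.COC[C:2]1=[CH:8]CCC1>>COC[C@:2]12CCC[C@H:8]1[C:5]2(F)F` from its drawn structures to its barrier and say where it ends.

How does C5 come to be bonded to both C2 and C8, and what does that cost? The step drawn here, read from left to right, is an addition of a singlet carbene to an alkene (cyclopropanation). Partner A is `F[C:5]F`, which bears C5, and partner B is `COC[C:2]1=[CH:8]CCC1`, which bears C2 and C8.

Start with the structures. C5 carries two fluorine atoms and has no other bonds. Partner B holds a five-membered ring with one double bond in it. That double bond joins C2 and C8. C2 carries the methoxymethyl group and two ring bonds, while C8 carries a hydrogen. The two ends of the double bond are therefore unlike.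

The product holds a three-membered ring fused to the five-membered one. Two bonds form, C5-C2 and C5-C8, and the drawing shows none that breaks. C2-C8 drops to a single bond.

This leaves several open questions. Do the two unlike ends bind C5 to the same extent at the transition state? How far has each new bond come? Which partner pays for reaching that shape, and how high is the barrier?

Take the geometry of the saddle point, which has a single imaginary frequency of 342i cm-1. Here C5-C2 at the transition state, 2.55 Å, is longer than C5-C8, 1.96 Å. The product end of the path serves as the reference, with C5-C2 at 1.49 Å at the product end of the path and C5-C8 at 1.48 Å.

For the electronic picture, bond orders are Wiberg bond orders in the IAO basis and charges are IAO charges, at B3LYP-D3(BJ)/def2-SVP. At the saddle point, the bond order of C5-C2 at the transition state, 0.33, is smaller than that of C5-C8, 0.46, and the old double bond appears with a bond order of 1.44 for C2-C8 at the transition state.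

How far has each new bond travelled? C5-C2 stands at 32% of its change in bond order, and C5-C8 stands at 44% of its change in bond order. Across the pair, on average the two forming bonds stand at 38% of their change in bond order, and the calculation assigns the step a synchronicity of 0.83 at the transition state.

Where does this point lie between reactant and product? The transition state is early, and along the path the bonds change in one stage.

The next question concerns energy, and unless something else is named, barriers are counted from the complex of the two partners and given in free energy (harmonic, 1 M), in the gas phase, at ωB97M-V/def2-TZVP//B3LYP-D3(BJ)/def2-SVP.

What does it cost to bend each partner into shape? The electronic distortion energy of partner B at B3LYP-D3(BJ)/def2-SVP in the gas phase, 6.1 kcal/mol, is larger than that of partner A, 1.9 kcal/mol. Set against these costs is an electronic interaction energy of -9.8 kcal/mol between the two distorted partners at the transition state at B3LYP-D3(BJ)/def2-SVP in the gas phase.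

How high is the climb for the step as a whole? The calculation arrives at a barrier that comes to 12.0 kcal/mol in free energy (harmonic, 1 M) above the complex of the two partners at ωB97M-V/def2-TZVP//B3LYP-D3(BJ)/def2-SVP in the gas phase.

Where does the step end once the three-membered ring has closed? Its end point comes with a -42.2 kcal/mol reaction energy in free energy (harmonic, 1 M) between the minima at the two ends of the path at ωB97M-V/def2-TZVP//B3LYP-D3(BJ)/def2-SVP in the gas phase.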